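I begin with the groups around the reacting atoms in `OC[C@]1(O[C@H]([C@H](O)[C@@H]1O)n1c2c(c(ncn2)N)[c:1](-c2cscc2)[cH:7]1)C.[CH3:4]>>[C@H:7]1([CH3:4])[C:1](c2cscc2)c2c(N1[C@@H]1O[C@@](CO)(C)[C@@H](O)[C@H]1O)ncnc2N`. C7 carries one hydrogen. Its neighbours are C1 and the ring nitrogen that bears the sugar ring. C1 carries the thiophene ring. Its other neighbour is the fusion carbon, and the carbon next to that bears the amino group. C4 is the carbon of the methyl radical, with nothing on it but three hydrogens.

In kind, the step is an attack of a small carbon radical on a carbon of a five-membered aromatic ring.

I write down the bond changes. C7-C4 forms. C7-C1 becomes single. Nothing breaks. In the product C7 carries the methyl group and one hydrogen, and C1 is the radical centre, bonded to the thiophene ring.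

Two questions stand open. How far apart are C7 and C4 at the saddle? How much has C7-C1 stretched there? The computed structure has C7-C4 of length 2.27 Å at the saddle point and C7-C1 at 1.39 Å at the saddle. For comparison I take C7-C1 at 1.36 Å at the reactant end of the path. Then I note C7-C1 at 1.51 Å in the path's last minimum and C7-C4 at 1.53 Å at the end of the path.

Now I turn to the energies: the scale is gas-phase electronic energy, from the separate molecules. The origin of coordinates and energies is the neural network potential OrbMol v2. How high is the climb? The computation shows a 4.9 kcal/mol barrier. And where does the step finish? I write down a reaction energy that comes to -31.3 kcal/mol between the isolated, relaxed molecules of the two sides. The path was followed from one starting conformer. The potential was built to copy ωB97M-V/def2-TZVPD. A correction fitted to DFT on steps of this kind raised the energy of the separated reactants by four tenths of a kcal/mol.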